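Here is the step on the board: `CS(=O)(=O)[N:9]=[N+:6]=[N-:1].CNC(=O)[CH:8]=[CH2:3]>>CNC(=O)[C@H:8]1[N:1]=[N:6][N:9](S(C)(=O)=O)[CH2:3]1`. You have to make two new bonds, N9-C3 and N1-C8. And what has to give in exchange? C3-C8 drops to a single bond, and N9-N6 drops to a single bond, while N6-N1 is drawn double on both sides. The new bonds close a ring of five atoms: C3, C8, N1, N6 and N9.

The step drawn here, read from left to right, is a 1,3-dipolar cycloaddition of an azide to an alkene. Partner A is `CS(=O)(=O)[N:9]=[N+:6]=[N-:1]`, which bears N1, N6 and N9, and partner B is `[CH2:3]=[CH:8]C(=O)NC`, which bears C3 and C8.

What sits on the atoms that react? N9 carries the methylsulfonyl group and keeps it in the product. C8 carries the amide carbonyl, whose nitrogen bears a methyl group, and C3 is the methylene end. That leaves you four questions. How long are the new contacts at the transition state, how far has each bond come, which partner hands over electrons, and how high is the climb?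

Take the geometry. The optimised structure has lengths of 2.05 Å for N9-C3 and 2.24 Å for N1-C8 at the transition state. In the finished ring you find N9-C3 at 1.47 Å at the product end of the path and N1-C8 at 1.49 Å.

How far have the bonds come? By bond order is meant the Wiberg bond order in the IAO basis, by charge the IAO charge, at B3LYP-D3(BJ)/def2-SVP. In those terms the calculation finds a bond order of 0.38 for N9-C3 at the transition state and a bond order of 0.32 for N1-C8. Along the azide chain and the carbon-carbon bond, the same structure shows a bond order of 1.38 for N9-N6, a bond order of 2.15 for N6-N1 and a bond order of 1.51 for C3-C8. The two forming bonds have made 36% of their change in bond order on average, and this is an early transition state. How many stages does the path have? The path has a single stage.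

Which partner gives electrons? Among the frontier orbitals, the gap from the HOMO of partner A to the LUMO of partner B at B3LYP-D3(BJ)/def2-SVP, 7.2 eV, is larger than the gap from the HOMO of partner B to the LUMO of partner A at B3LYP-D3(BJ)/def2-SVP, 4.8 eV. Now look at the charge itself: partner B has given up 0.04 e of charge at the transition state, and partner A has taken up 0.04 e of charge at the transition state.

Now for the energy, and here is the convention: unless the sentence names something else, read every energy as free energy (low modes after Grimme, 1 atm) at ωB97M-V/def2-TZVP on geometries from B3LYP-D3(BJ)/def2-SVP in the gas phase and every barrier as measured from the separated molecules. What does it cost to bend each partner into shape? The electronic distortion energy of partner A at B3LYP-D3(BJ)/def2-SVP in the gas phase, 25.4 kcal/mol, is larger than that of partner B, 6.4 kcal/mol. Against that stands an electronic interaction energy of -25.0 kcal/mol between the two distorted partners at the transition state at B3LYP-D3(BJ)/def2-SVP in the gas phase. The 25.4 kcal/mol of electronic energy to distort partner A, the 6.4 kcal/mol of electronic energy to distort partner B and the electronic interaction energy of -25.0 kcal/mol between them add up to the barrier of 6.8 kcal/mol in electronic energy above the separated molecules at B3LYP-D3(BJ)/def2-SVP in the gas phase.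

How high is the climb in free energy? The calculation gives a 30.0 kcal/mol barrier above the separated molecules, in free energy (low modes after Grimme, 1 atm) at ωB97M-V/def2-TZVP//B3LYP-D3(BJ)/def2-SVP in the gas phase. And where does the step end? The closed ring comes out with a reaction energy that comes to -12.4 kcal/mol between the separate, relaxed molecules of the two sides, in free energy (low modes after Grimme, 1 atm) at ωB97M-V/def2-TZVP//B3LYP-D3(BJ)/def2-SVP in the gas phase.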